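A: Start at the reactant end, with the whole step drawn out: `Fc1ccccc1C1([S@H+:2][SiH2-:5])CC1>>Fc1ccccc1C1([S:2][SiH3:5])CC1`.

B: What does the left side hold?

A: A benzene ring bearing fluorine, attached to a three-membered carbon ring. One carbon of that ring also carries S2. S2 holds H2 and Si5 and bears a formal positive charge, while Si5 bears a formal negative charge and two further hydrogens.

B: And the right side?

A: There S2 has two bonds, one to the ring carbon and one to Si5. Si5 holds the former H2 and its two other hydrogens, and both formal charges are gone.

B: What name does the step go by?

A: The step drawn here, read from left to right, is a shift of a hydrogen from sulfur to silicon in the Lewis adduct of a silylene with a single thiol molecule, the second half of the insertion into the S-H bond, computed in the gas phase.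

B: Which bonds does the drawing change?

A: Two of them: Si5-H2 forms and S2-H2 breaks. The benzene ring and the three-membered ring are drawn alike on both sides. The ring carbon holds S2 left and right.

B: H2 is then the atom to watch, passing from S2 to Si5 while those two stay bonded in both drawings. What numbers do we need for it?

A: Distances, bond orders and energies, and first the terms for them. Unless something else is named, barriers are counted from the minimum at the reactant end of the path and given in electronic energy, in the gas phase, at B3LYP-D3(BJ)/def2-SVP. By bond order is meant the Wiberg bond order in the IAO basis.

B: Take a point near the start. Where does H2 stand between S2 and Si5?

A: At 1% of the stretch of the path in which the bonds change, the electronic energy at B3LYP-D3(BJ)/def2-SVP in the gas phase is 7.9 kcal/mol above the minimum at the reactant end of the path, with Si5-H2 at 2.34 Å (bond order 0.05), S2-H2 at 1.37 Å (0.92).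

B: How high is the climb?

A: The calculation gives an 11.7 kcal/mol barrier at B3LYP-D3(BJ)/def2-SVP in the gas phase, in electronic energy, above the minimum at the reactant end of the path, set beside a 16.1 kcal/mol barrier at ωB97M-V/def2-TZVP//B3LYP-D3(BJ)/def2-SVP in the gas phase, in electronic energy, above the minimum at the reactant end of the path. Along the path the bonds change in one stage.

B: Where does the transition state lie?

A: Judged by how far the bond changes have come at the transition state, 57% on average (under 40% early, over 60% late), the transition state is central; the per cent of the stretch says where it lies on the way, which is another measure.

B: Where do Si5-H2 and S2-H2 stand close to the top of the climb?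

A: At 61% of the stretch of the path in which the bonds change, the electronic energy at B3LYP-D3(BJ)/def2-SVP in the gas phase is 11.7 kcal/mol above the minimum at the reactant end of the path, with Si5-H2 at 1.66 Å (bond order 0.54), S2-H2 at 1.62 Å (0.43). 61% of the stretch of the path in which the bonds change lies before the transition state.

B: And what do Si5-H2 and S2-H2 look like past the transition state?

A: At 91% of the stretch of the path in which the bonds change, the electronic energy at B3LYP-D3(BJ)/def2-SVP in the gas phase is 6.8 kcal/mol above the minimum at the reactant end of the path, with Si5-H2 at 1.51 Å (bond order 0.84), S2-H2 at 1.97 Å (0.14). The point at 91% of that stretch is not the path's end: its energy stands 54.9 kcal/mol above the minimum at the product end of the path. The whole step carries a -48.1 kcal/mol reaction energy at B3LYP-D3(BJ)/def2-SVP in the gas phase, in electronic energy, between the minima at the two ends of the path.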